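A: Two bonds have to break in `O=C(C(F)(F)F)[C:8]1=[CH:1][C@@H:9]2O[C@H:7]1[CH:4]=[CH:2]2>>O=C(C(F)(F)F)[C:8]#[CH:1].o1[cH:9][cH:2][cH:4][cH:7]1`: C9-C1 and C7-C8. The drawing makes no bond between a new pair of atoms.

B: What happens to the bonds that stay?

A: C9-C2 rises to a double bond, and C4-C7 rises to a double bond. C2-C4 drops to a single bond. C8-C1 rises to a triple bond.

B: And the oxygen bridge?

A: It stays on C7 and C9. The oxygen, C9, C2, C4 and C7 leave as the five-membered ring of the furan `c1ccoc1`. C8 keeps the trifluoroacetyl group and departs with C1 as the alkyne `C#CC(=O)C(F)(F)F`.

B: Name the step.

A: The step drawn here, read from left to right, is a retro-Diels-Alder loss of an alkyne from a 7-oxanorbornadiene to a furan.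

B: Where do the structures come from?

A: The saddle point and the minima on both sides were optimised at B3LYP-D3(BJ)/def2-SVP in the gas phase. Every further level is a single point on those geometries.

B: Then three questions are open. How high is the saddle point above `O=C(C1=C[C@H]2C=C[C@@H]1O2)C(F)(F)F`? What does the step cost between separate molecules? How far do these numbers differ from level to level?

A: Energies are given in electronic energy at B3LYP-D3(BJ)/def2-SVP in the gas phase, unless something else is named, and a barrier is counted from the reactant at its lowest located minimum. For the departure of the alkyne, the calculation finds a barrier in electronic energy above the reactant at its lowest located minimum at B3LYP-D3(BJ)/def2-SVP in the gas phase that comes to 31.7 kcal/mol.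

B: And the two sides of the reaction?

A: They stand apart by a reaction energy of 20.6 kcal/mol in electronic energy between the separate, relaxed molecules of the two sides at B3LYP-D3(BJ)/def2-SVP in the gas phase.

B: Take the next basis set first, and keep the same geometries.

A: On those geometries the calculation yields a barrier in electronic energy above the reactant at its lowest located minimum at B3LYP-D3(BJ)/def2-TZVP//B3LYP-D3(BJ)/def2-SVP in the gas phase that comes to 29.9 kcal/mol. Going from B3LYP-D3(BJ)/def2-SVP to B3LYP-D3(BJ)/def2-TZVP//B3LYP-D3(BJ)/def2-SVP, in electronic energy in the gas phase, lowers the barrier, counted from the reactant at its lowest located minimum, by 1.9 kcal/mol.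

B: What of the reaction energy there?

A: The two sides now stand apart by a reaction energy of 16.0 kcal/mol in electronic energy between the separate, relaxed molecules of the two sides at B3LYP-D3(BJ)/def2-TZVP//B3LYP-D3(BJ)/def2-SVP in the gas phase.

B: Now a different functional on those same structures. What is the height of the saddle point?

A: On the same geometries the calculation yields a barrier in electronic energy above the reactant at its lowest located minimum at ωB97X-D/def2-TZVP//B3LYP-D3(BJ)/def2-SVP in the gas phase that comes to 38.2 kcal/mol, and the two sides come with a reaction energy of 20.6 kcal/mol in electronic energy between the separate, relaxed molecules of the two sides at ωB97X-D/def2-TZVP//B3LYP-D3(BJ)/def2-SVP in the gas phase.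

B: How far is that from the starting figure, and in which direction?

A: Going from B3LYP-D3(BJ)/def2-SVP to ωB97X-D/def2-TZVP//B3LYP-D3(BJ)/def2-SVP, in electronic energy in the gas phase, raises the barrier, counted from the reactant at its lowest located minimum, by 6.5 kcal/mol.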